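The forecaster could see the drawn structures, the bonds that change, the level and the medium, and it had no number from the calculation. Nothing told it how high the barrier stands, how long any bond is at the saddle point, or where along the path that point lies. The reaction as drawn is `C[C@@:5](c1ccc(Br)cc1)([CH2:1][CH:9]=[CH2:4])[CH:7]=[CH2:2]>>C/[C:5](c1ccc(Br)cc1)=[CH:7]\[CH2:2][CH2:4][CH:9]=[CH2:1]`.

Which atoms take part? C5 is a quaternary carbon: it carries a methyl group and a para-bromophenyl group, and it is bonded to C1 and C7. C1 is joined to C9, C9 is double-bonded to C4, and C7 is double-bonded to C2. In the drawing C4-C2 forms and C1-C5 breaks. C4-C9 and C7-C2 drop to a single bond, while C9-C1 and C5-C7 rise to a double bond. In the product the aryl ring and the methyl group both stay on C5, which now carries the double bond C5-C7.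

As drawn, from left to right, this step is a Cope rearrangement.

What should the barrier be? The forecaster reasoned that the aryl group on C5 should stabilise the partial radical character developing there. The forecaster argued that the step should release energy, since the new double bond would stand in conjugation with the aryl ring. The forecaster concluded that both effects should bring the barrier down.

How should the changing bonds look at the saddle point? The forecaster reasoned that the same aryl group should loosen the structure and stretch C1-C5 noticeably. The forecaster thought that C4-C2 should stay fairly long, since the two ends would not yet be strongly bound.

Should the saddle point lean to one end of the path? The forecaster concluded that it should be early, since the step should release energy and the new bond would be only loosely established.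

The calculation now takes over. Energies are given in enthalpy at B3LYP-D3(BJ)/def2-TZVP//B3LYP-D3(BJ)/def2-SVP in the gas phase and a barrier is counted from the reactant at its lowest located minimum, unless something else is named. How do the two ends of the path compare? Across the whole step the calculation gives a -5.4 kcal/mol reaction energy at B3LYP-D3(BJ)/def2-TZVP//B3LYP-D3(BJ)/def2-SVP in the gas phase, in enthalpy, between the reactant and the product, each at its lowest located minimum.

How high is the climb to the saddle point? The barrier in enthalpy above the reactant at its lowest located minimum in the gas phase, always with the saddle point and the minima on both sides as optimised at B3LYP-D3(BJ)/def2-SVP, comes to 27.3 kcal/mol at B3LYP-D3(BJ)/def2-SVP, 29.0 kcal/mol at B3LYP/6-31G(d), 32.6 kcal/mol at M06-2X/def2-TZVP, 29.7 kcal/mol at PBE0-D3(BJ)/def2-SVP and 26.9 kcal/mol at B3LYP-D3(BJ)/def2-TZVP. The blind forecast of 28.0 kcal/mol for the barrier in enthalpy above the reactant at its lowest located minimum at B3LYP-D3(BJ)/def2-TZVP//B3LYP-D3(BJ)/def2-SVP in the gas phase was 1.1 kcal/mol too high, which counts as a hit.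

What do the bonds look like up there? The path runs in one stage. At the saddle point the reacting atoms form a ring of six atoms, lying roughly as in the chair form of cyclohexane. Take the bond that breaks. The reactant holds C1-C5 at 1.57 Å at the reactant end of the path, and the saddle point has C1-C5 at 2.16 Å at the transition state. The forecast of 2.25 Å for C1-C5 was 0.09 Å too long, which counts as a hit.

Now the bond that forms. The path ends with C4-C2 at 1.55 Å at the product end of the path, and the saddle point has C4-C2 at 2.22 Å at the transition state. The forecast of 2.15 Å for C4-C2 was 0.07 Å too short, which counts as a hit. C4-C2 at the transition state, 2.22 Å, is longer than C1-C5, 2.16 Å.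

How far has each bond come? Charges are IAO charges and bond orders are Wiberg bond orders in the IAO basis, at B3LYP-D3(BJ)/def2-SVP. For the two bonds that form and break, the saddle point carries a bond order of 0.38 for C4-C2 at the transition state and a bond order of 0.42 for C1-C5. The saddle point also carries a bond order of 1.50 for C4-C9 and a bond order of 1.52 for C7-C2. Beside them stand a bond order of 1.43 for C9-C1 and a bond order of 1.33 for C5-C7. C4-C2 stands at 39% of its change in bond order, and C1-C5 stands at 55% of its change in bond order. On average the two forming and breaking bonds stand at 47% of their change in bond order.

As to where the saddle point lies on the path, the blind forecast that the transition state would be early does not hold: the saddle point is central.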